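Let me read the drawing before anything else. The cyanomethyl reaction is `C[C:3](=O)[O:5]/[CH:4]=[C:6](/CC#N)[C:1](C)=[O:9]>>C[C:3](=O)[O:9]/[C:1](C)=[C:6](/CC#N)[CH:4]=[O:5]`. C3 is the acetyl carbon, and it is bonded to O5. O5 stands on C4, C4 is double-bonded to C6, and C6 is bonded to C1, the ketone carbon that carries O9 and a methyl group. I commit to the bond changes as drawn: O9-C3 forms and O5-C3 breaks, so the acetyl group moves from O5 to O9. The frame shifts with it: C6-C4 drops to a single bond, C1-C6 rises to a double bond, C4-O5 rises to a double bond and O9-C1 drops to a single bond.

The second member is `C[C:3](=O)[O:5]/[CH:4]=[C:6](\[C:1](C)=[O:9])C(F)F`, and it goes to `C[C:3](=O)[O:9]/[C:1](C)=[C:6](\[CH:4]=[O:5])C(F)F`. The one change is the group on C6: cyanomethyl in one member, difluoromethyl in the other. C6 is no end of O9-C3 or O5-C3. It stands next to C4 and C1, the carbons that carry O5 and O9. In the difluoromethyl group, the two fluorines stand on the carbon bonded to C6. In the cyanomethyl group, a methylene stands between C6 and the cyano group.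

What was there to go on from the structures alone? The forecaster pictured negative charge spread over C4, C6 and C1 at the transition state, with the migrating acetyl carrying positive charge. It thought C6 would carry the largest share of that charge. The forecaster reasoned that a group pulling electrons away from C6 should lower the barrier. It expected the fluorines to pull through a single bond into C6. It thought the cyano group would pull less, mistakenly placing it one carbon further away than the fluorines, though it too stands on the carbon bonded to C6. The forecaster expected the difluoromethyl member to have the lower barrier, and it guessed the size of the gap between the two.

What follows is electronic energy at ωB97M-V/def2-TZVP on geometries from B3LYP-D3(BJ)/def2-SVP in the gas phase wherever nothing else is named, with each barrier counted from the reactant at its lowest located minimum. On the order of the two barriers: the blind forecast that the difluoromethyl member would have the lower barrier holds: the barrier in electronic energy above the reactant at its lowest located minimum at ωB97M-V/def2-TZVP//B3LYP-D3(BJ)/def2-SVP in the gas phase for the cyanomethyl member, 20.0 kcal/mol, is higher than that for the difluoromethyl member, 17.0 kcal/mol. The blind forecast of 1.2 kcal/mol for the gap by which the difluoromethyl member would lie below the other, both barriers taken in electronic energy above the reactant at its lowest located minimum at ωB97M-V/def2-TZVP//B3LYP-D3(BJ)/def2-SVP in the gas phase, came out 1.8 kcal/mol too small, which counts as a hit. I carry one fact forward from the calculation: the barrier in electronic energy above the reactant at its lowest located minimum at ωB97M-V/def2-TZVP//B3LYP-D3(BJ)/def2-SVP in the gas phase of the difluoromethyl member lies 3.0 kcal/mol below that of the cyanomethyl member.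

Now I go to each transition state. Bond orders are Wiberg bond orders in the IAO basis and charges are IAO charges, at B3LYP-D3(BJ)/def2-SVP. The group stands on C6, and C1 carries O9. The bond to ask about is O9-C3. Then comes O5-C3, at the oxygen on C4. I also want the charges on O9, O5 and C3. How far has each bond come in each member, and what sits on those three atoms? The two members are about the same in the share of its change in bond order that O9-C3 has made, the share of its change in bond order that O5-C3 has made, the charge on O9, the charge on O5 and the charge on C3, all at the transition state.

Where on the path does the saddle point stand? In the calculation, the transition state is central in both members. And where does the step end? The reaction energy in electronic energy between the separate, relaxed molecules of the two sides at ωB97M-V/def2-TZVP//B3LYP-D3(BJ)/def2-SVP in the gas phase for the cyanomethyl member, 3.8 kcal/mol, and that for the difluoromethyl member, 3.8 kcal/mol, are about the same.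

One last look, at the method that made the geometries: in the calculation, the barrier in electronic energy above the reactant at its lowest located minimum at B3LYP-D3(BJ)/def2-SVP in the gas phase for the difluoromethyl member, 14.6 kcal/mol, is lower than that for the cyanomethyl member, 18.0 kcal/mol.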